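`CCC/[C:5]([CH2:9]CC)=[O+:1]/[O-:6]>>CCC/[C:5](=[CH:9]/CC)[O:1][OH:6]`

`FC(F)C/[C:5](=[O+:1]/[O-:6])[CH2:9]C(F)F>>FC(F)C/[C:5]([O:1][OH:6])=[CH:9]/C(F)F`

As drawn, from left to right, either reaction is a 1,4-shift of a hydrogen from the syn alkyl group of a carbonyl oxide to its end oxygen.

The change between the two structures is in the group on C9 and its counterpart on the other chain: an ethyl group in the ethyl member, a difluoromethyl group in the difluoromethyl member. Each reactant is a carbonyl oxide. C5 is doubly bonded to O1, which carries the formal positive charge, and O1 is singly bonded to O6, which carries the formal negative charge. C5 also bears two alkyl chains, and C9 is the methylene carbon of one of them, holding H9. The second chain on C5 is drawn with the same group on its own methylene carbon, so the two chains of each reactant are identical. In both reactions the H9-C9 bond breaks and the H9-O6 bond forms. C9-C5 rises to a double bond and C5-O1 drops to a single bond, while O1 and O6 stay bonded to each other. The varied group sits directly on C9, an atom that loses its bond to H9. Each product is a neutral alkenyl hydroperoxide, with O1 on C5 and the former H9 on O6.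

For either member a barrier is the height above the reactant at its lowest located minimum; gaps of 1.0 kcal/mol or less are left uncalled; the geometries come from B3LYP-D3(BJ)/def2-SVP for both levels; the numbers compared are electronic energies in the gas phase. At B3LYP-D3(BJ)/def2-SVP the barrier is 18.4 kcal/mol for the ethyl member and 18.2 kcal/mol for the difluoromethyl member: 0.2 kcal/mol apart, and so too close to call. The barriers at B3LYP-D3(BJ)/def2-TZVP are 20.2 kcal/mol for the ethyl member and 18.8 kcal/mol for the difluoromethyl member; the difluoromethyl member's is the lower by 1.4 kcal/mol. Going from B3LYP-D3(BJ)/def2-SVP to B3LYP-D3(BJ)/def2-TZVP, the barrier of the ethyl member moves by +1.8 kcal/mol, that of the difluoromethyl member by +0.6 kcal/mol; the gap, the difluoromethyl member's barrier less the ethyl member's, goes from -0.2 kcal/mol to -1.4 kcal/mol: a move of 1.2 kcal/mol. Taking the counted pairs of the class together, 82 pairs of 38 reactions, the sizes of the moves have these medians: 1.4 kcal/mol for a barrier, 0.4 kcal/mol for a gap; for eight of ten gaps the move is 0.9 kcal/mol or less; the order that is called at B3LYP-D3(BJ)/def2-SVP, in 54 pairs, stands at B3LYP-D3(BJ)/def2-TZVP in 51, is turned round in none and is too close to call in 3; this pair is one of those counted. As for a further pair of this class, carry the gap over from B3LYP-D3(BJ)/def2-SVP to B3LYP-D3(BJ)/def2-TZVP unchanged and allow 0.9 kcal/mol, which covers eight cases of ten; a barrier by itself moves by 1.4 kcal/mol in the median, at least twice as far as a gap (0.4 kcal/mol); the 0.9 kcal/mol comes from the spread of the gaps' moves and holds nothing of the error of either level. Worked on this pair: a move of 1.2 kcal/mol, beyond the 0.9 kcal/mol that eight of ten keep; too close to call at B3LYP-D3(BJ)/def2-SVP, the pair's order is called at B3LYP-D3(BJ)/def2-TZVP: the difluoromethyl member has the lower barrier.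

How often such an estimate holds was counted on some computed cases of the class; for further cases it may hold less often.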